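The groups on and next to the reacting atoms can be read from the drawing of the step, `C/[C:9](C(N)=O)=[N:8]/[CH:5]=O>>C[CH:9](C(N)=O)[N:8]=[C:5]=O`. Its class: steps of two public data sets, computed anew, in which bonds between the same elements form, break and change their order in the same pattern.

In the reactant, `C/[C:9](C(N)=O)=[N:8]/[CH:5]=O`, C9 is the imine carbon. It bears a methyl group and a primary carboxamide group, and a double bond joins it to N8. N8 carries no hydrogen of its own: its other bond runs to C5, the carbon of a formyl group. C5 holds a doubly bonded oxygen and the hydrogen H5. The molecule is therefore an imine with a formyl group on its nitrogen, and it shows no formal charge. The reacting atoms are four: C9, N8, C5 and H5. The methyl group, the carboxamide group and the oxygen on C5 remain attached as drawn, and none of their bonds stands among those that change. The step is a shift of one hydrogen between two carbons, both of them bonded to N8. C5-H5 breaks and C9-H5 forms. C9-N8 drops to a single bond. C5-N8 rises to a double bond. At the saddle point, C9, N8, C5 and H5 form a ring of four atoms. No atom enters or leaves, so reactant and product are isomers. New in the product, `C[CH:9](C(N)=O)[N:8]=[C:5]=O`, are an isocyanate group, in which N8 and the oxygen are doubly bonded to C5, and the former H5 on C9, which now carries four different groups.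

Both barriers are electronic energies in the gas phase, counted from the minimum at the reactant end of the path, on geometries from B3LYP-D3(BJ)/def2-SVP. This step's barrier is 66.0 kcal/mol at M06-2X/def2-TZVP and 64.4 kcal/mol at ωB97M-V/def2-TZVP: it moves by -1.6 kcal/mol. Among the 44 steps of its class computed alike the median move is -1.3 kcal/mol; between -2.4 kcal/mol and 0.0 kcal/mol lie eight of ten: this step lies inside that span. What to allow for on a next step of this class computed alike: 1.3 kcal/mol around the barrier at M06-2X/def2-TZVP with the class's median added, as in eight of ten or more of these steps. For this step too the sum came within the allowance: 64.7 kcal/mol, 0.3 kcal/mol from its barrier at ωB97M-V/def2-TZVP; without the median added the miss is 1.6 kcal/mol; this step is one of the 44 steps counted.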